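`C[N:1]([CH3:4])[CH:9](C)[N:5](C)C`

What happens to the atoms in this step, and how large a correction does its barrier carry?

At the saddle point of this step the reacting atoms C4, N1, C9 and N5 form a ring of four atoms, and the reaction as drawn is `C[N:1]([CH3:4])[CH:9](C)[N:5](C)C>>C/[N:1]=[CH:9]/C.C[N:5](C)[CH3:4]`. The bonds that change in this step: a carbon-nitrogen bond forms, two carbon-nitrogen bonds break and a carbon-nitrogen single bond becomes a double bond; the members of its class, steps that start from one molecule, drawn from a public data set and recomputed here, share this pattern. Of a structure only the changing bonds, and which of them have an atom in common, decide on membership; 10 non-hydrogen atoms is the largest member's size.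

Take the reactant, `C[CH:9]([N:1](C)[CH3:4])[N:5](C)C`, a single molecule built around C9. That carbon bears a methyl group, one hydrogen and two nitrogens, N1 and N5. Each of those nitrogens carries two methyl groups, and one of the pair on N1 is C4, the carbon that changes partner. Four bonds are involved. C4-N1 breaks and C4-N5 forms. C9-N5 breaks as well, and C9-N1 rises to a double bond. The one molecule becomes two. One product is the imine `C/[CH:9]=[N:1]/C`, whose new feature is the double bond C9-N1; N1 now bears a single methyl group, and C9 a hydrogen and a methyl group. The other product is trimethylamine `C[N:5](C)[CH3:4]`, where the new bond is C4-N5 and N5 now bears three methyl groups, C4 among them.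

In this class one molecule passes through the saddle point; level, geometries and harmonic frequencies: B3LYP-D3(BJ)/def2-SVP, gas phase; both barriers count from the minimum at the reactant end of the path. Vibrations keep half a quantum each even at absolute zero: the zero-point energy; its change on the way to the saddle point goes into the barrier. This step has an electronic barrier of 84.6 kcal/mol; with zero-point energy it stands at 81.6 kcal/mol: a correction of -3.0 kcal/mol. Four in five of 156 counted steps of the class show a correction from -3.6 kcal/mol to -1.6 kcal/mol, median -2.5 kcal/mol; this step's correction lies inside that range. On a further step of the class take 2.5 kcal/mol off the electronic barrier and keep a margin of 1.1 kcal/mol: that held in at least four of five counted steps. What the median correction gives here, 82.1 kcal/mol, misses the computed 81.6 kcal/mol by 0.5 kcal/mol: inside the margin.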